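Bonds to make in `[CH2:4]=[CH:1][CH:6]=[CH2:2].CC[C:5](C)=[S:3]>>CC[C@:5]1(C)[CH2:4][CH:1]=[CH:6][CH2:2][S:3]1`: C4-C5 and C2-S3, while C5-S3 drops to a single bond. The step drawn here, read from left to right, is a hetero-Diels-Alder reaction of a diene with a thiocarbonyl compound. The diene `[CH2:4]=[CH:1][CH:6]=[CH2:2]` is unsubstituted butadiene: C4 and C2 are its methylene ends with two hydrogens each, and the inner carbons C1 and C6 carry one hydrogen each. The partner `CC[C:5](C)=[S:3]` is a thioketone: C5 carries the sulfur S3, a methyl group and an ethyl group. Inside the diene, C4-C1 drops to a single bond, C6-C2 drops to a single bond, and C1-C6 rises to a double bond. The product `CC[C@:5]1(C)[CH2:4][CH:1]=[CH:6][CH2:2][S:3]1` is a six-membered ring holding one sulfur: C5 now bears S3, C4, the methyl group and the ethyl group as a drawn stereocentre, and S3 links C5 to C2. Gas phase, electronic energies, barriers from the separated molecules; the geometries come from B3LYP-D3(BJ)/def2-SVP. +6.4 kcal/mol: by so much this step's barrier moves from B3LYP-D3(BJ)/def2-SVP, 7.7 kcal/mol, to ωB97M-V/def2-TZVP, 14.1 kcal/mol. The class's own record, 148 steps computed alike: a median move of +6.1 kcal/mol, eight of ten from +3.9 kcal/mol to +7.2 kcal/mol: this step lies inside that span. For a next step of this class computed alike, add the class's median to its barrier at B3LYP-D3(BJ)/def2-SVP and allow 2.2 kcal/mol either way for the barrier at ωB97M-V/def2-TZVP: the sum lay that near in eight of ten or more of the steps counted. Left as it stands, this step's 7.7 kcal/mol at B3LYP-D3(BJ)/def2-SVP lies 6.4 kcal/mol from its barrier at ωB97M-V/def2-TZVP; with the median added the sum reads 13.8 kcal/mol and misses by 0.3 kcal/mol: within the allowance. The 148 steps counted do not include this step.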